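Bonds to keep straight in `C[C@@:1]1(C(F)(F)F)[CH:8]=[CH:7][C:5]1=O>>C/[C:1](C(F)(F)F)=[CH:8]/[CH:7]=[C:5]=O`: C1-C5 breaks, and no new bond appears between atoms that were apart. The rest is a shuffling of bond order along the chain that remains. C7-C8 drops to a single bond. C8-C1 rises to a double bond. C5-C7 rises to a double bond, so C5 ends up with two double bonds, one to C7 and one to its oxygen. The four-membered ring of the left-hand drawing is gone on the right, leaving an open chain. C1 keeps its methyl group and its trifluoromethyl group all the way across.

The step drawn here, read from left to right, is an electrocyclic ring opening of a cyclobutenone to a vinylketene.

Questions for later me: how high is the barrier of this step? Is that one number or several? If I change the kind of energy, where does the saddle point land, and in which direction does each correction go? And from which point on the reactant side is the count made? One saddle point, several honest answers, so I want them in a fixed order.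

Start with the bare number. What follows is electronic energy at ωB97M-V/def2-TZVP on geometries from B3LYP-D3(BJ)/def2-SVP in the gas phase, with each barrier counted from the reactant at its lowest located minimum, wherever nothing else is named. The climb to the saddle point comes to a barrier of 29.0 kcal/mol at ωB97M-V/def2-TZVP//B3LYP-D3(BJ)/def2-SVP in the gas phase, in electronic energy, above the reactant at its lowest located minimum.

Zero-point energy is the vibrational energy a molecule retains even at absolute zero. Counting it at both ends of the climb gives a barrier of 27.2 kcal/mol at ωB97M-V/def2-TZVP//B3LYP-D3(BJ)/def2-SVP in the gas phase, in electronic energy with zero-point energy, above the reactant at its lowest located minimum. Taken as a shift, going from electronic energy to electronic energy with zero-point energy at B3LYP-D3(BJ)/def2-SVP in the gas phase lowers the barrier, counted from the reactant at its lowest located minimum, by 1.8 kcal/mol.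

Enthalpy is the next rung, and there the saddle point sits at a barrier of 27.3 kcal/mol at ωB97M-V/def2-TZVP//B3LYP-D3(BJ)/def2-SVP in the gas phase, in enthalpy, above the reactant at its lowest located minimum. As a shift, going from electronic energy to enthalpy at B3LYP-D3(BJ)/def2-SVP in the gas phase lowers the barrier, counted from the reactant at its lowest located minimum, by 1.7 kcal/mol.

Free energy comes after that, at a barrier of 26.8 kcal/mol at ωB97M-V/def2-TZVP//B3LYP-D3(BJ)/def2-SVP in the gas phase, in free energy (harmonic, 1 atm), above the reactant at its lowest located minimum. Going from electronic energy to free energy (harmonic, 1 atm) at B3LYP-D3(BJ)/def2-SVP in the gas phase lowers the barrier, counted from the reactant at its lowest located minimum, by 2.2 kcal/mol.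

Now the low modes: swapping their treatment brings a barrier of 27.0 kcal/mol at ωB97M-V/def2-TZVP//B3LYP-D3(BJ)/def2-SVP in the gas phase, in free energy (low modes after Grimme, 1 atm), above the reactant at its lowest located minimum. Going from electronic energy to free energy (low modes after Grimme, 1 atm) at B3LYP-D3(BJ)/def2-SVP in the gas phase lowers the barrier, counted from the reactant at its lowest located minimum, by 2.0 kcal/mol.

The standard state is the last switch. With the harmonic treatment it gives a barrier of 26.8 kcal/mol at ωB97M-V/def2-TZVP//B3LYP-D3(BJ)/def2-SVP in the gas phase, in free energy (harmonic, 1 M), above the reactant at its lowest located minimum. With the low modes after Grimme it gives a barrier of 27.0 kcal/mol at ωB97M-V/def2-TZVP//B3LYP-D3(BJ)/def2-SVP in the gas phase, in free energy (low modes after Grimme, 1 M), above the reactant at its lowest located minimum.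

Now the zero of the count. There is one molecule here. The same saddle point also stands at a barrier of 29.0 kcal/mol at ωB97M-V/def2-TZVP//B3LYP-D3(BJ)/def2-SVP in the gas phase, in electronic energy, above the minimum at the reactant end of the path.

Where the step leads comes last. The step has a reaction energy of -0.6 kcal/mol at ωB97M-V/def2-TZVP//B3LYP-D3(BJ)/def2-SVP in the gas phase, in electronic energy, between the minima at the two ends of the path. The same path has a reaction energy of -4.7 kcal/mol at B3LYP-D3(BJ)/def2-SVP in the gas phase, in electronic energy, between the minima at the two ends of the path.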